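Before anything is claimed, what do the drawings themselves settle? The reaction, shown here for the chloro member, is `Cl[c:9]1o[cH:2][cH:6][cH:5]1.COC(OC)[CH:1]=[O:8]>>COC(OC)[C@H:1]1[C@:9]2(Cl)O[C@@H:2]([CH:6]=[CH:5]2)[O:8]1`. C9 is a carbon of the furan ring, bonded to the ring oxygen and bearing the group that varies. C2, the other carbon next to that ring oxygen, bears a hydrogen. C1 is the aldehyde carbon of `COC([CH:1]=[O:8])OC`; it bears a hydrogen and the dimethoxymethyl group, and O8 is its carbonyl oxygen. The varied group therefore stands directly on an atom that takes up a new bond.

Which bonds must change? C9-C1 forms and C2-O8 forms, and the reacting atoms C9, C5, C6, C2, O8 and C1 make a ring of six atoms at the transition state. C5-C6 rises to a double bond. C9-C5 drops to a single bond, C6-C2 drops to a single bond, and C1-O8 drops to a single bond.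

What differs among the four? The group on C9 alone: the chloro member starts from `Cl[c:9]1[cH:5][cH:6][cH:2]o1`, the bromo member from `Br[c:9]1[cH:5][cH:6][cH:2]o1`, the ethyl member from `CC[c:9]1[cH:5][cH:6][cH:2]o1` and the methylthio member from `CS[c:9]1[cH:5][cH:6][cH:2]o1`. Sorted by the atom attached to C9, they fall into three sets: chlorine and bromine, both halogens; sulfur in the methylthio member; carbon in the ethyl member.

What would one expect from these structures alone? The forecaster reasoned that the furan would push electron density toward C1 and that the group on C9 would feel the positive character left on the furan part. The forecaster expected that the methylthio member would have the lowest barrier. Sulfur should lend its lone pair to the ring and should stabilise positive character on C9. The forecaster judged that an ethyl group would help less for lack of a lone pair, and that it would stand second. The forecaster thought that both halogens would withdraw electron density and would work against the furan. The forecaster reasoned that bromine would withdraw less than chlorine, and that chlorine would give the highest barrier with bromine just below it.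

How high are the barriers, then? An energy means little until its terms are stated: unless something else is named, an energy here is an electronic energy at ωB97M-V/def2-TZVP on geometries from B3LYP-D3(BJ)/def2-SVP in the gas phase and a barrier is counted from the separated molecules. Now the four barriers themselves. The blind forecast that the barriers would rise in the order the methylthio member, the ethyl member, the bromo member and the chloro member does not hold: in rising order of the barrier in electronic energy above the separated molecules at ωB97M-V/def2-TZVP//B3LYP-D3(BJ)/def2-SVP in the gas phase: the ethyl member, 19.9 kcal/mol; the methylthio member, 21.0 kcal/mol, and the bromo member, 21.2 kcal/mol, and the chloro member, 21.4 kcal/mol, about the same. Across the series the calculation shows a range of 1.5 kcal/mol between the lowest and the highest value of the barrier in electronic energy above the separated molecules at ωB97M-V/def2-TZVP//B3LYP-D3(BJ)/def2-SVP in the gas phase in the series.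

Does a second quantity move from member to member alongside those barriers? The reaction energy can be tested next. For the chloro furan the calculation has a reaction energy for the chloro member of -2.2 kcal/mol in electronic energy between the separate, relaxed molecules of the two sides at ωB97M-V/def2-TZVP//B3LYP-D3(BJ)/def2-SVP in the gas phase. Bromine on C9 brings a reaction energy for the bromo member of -2.1 kcal/mol in electronic energy between the separate, relaxed molecules of the two sides at ωB97M-V/def2-TZVP//B3LYP-D3(BJ)/def2-SVP in the gas phase. With ethyl in that place the figure is a reaction energy for the ethyl member of -3.1 kcal/mol in electronic energy between the separate, relaxed molecules of the two sides at ωB97M-V/def2-TZVP//B3LYP-D3(BJ)/def2-SVP in the gas phase. Sulfur on C9 leads to a reaction energy for the methylthio member of -1.7 kcal/mol in electronic energy between the separate, relaxed molecules of the two sides at ωB97M-V/def2-TZVP//B3LYP-D3(BJ)/def2-SVP in the gas phase.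

Energies alone leave open what the saddle point looks like. How far have the two new bonds come there? One term needs fixing first: the bond orders are of Wiberg's kind, in the IAO basis and the charges are IAO charges, at B3LYP-D3(BJ)/def2-SVP. The transition state is central in all four members. Distances give the detail: the optimised structures carry lengths of 1.91 Å for C9-C1 and 1.99 Å for C2-O8 at the transition state of the chloro member and lengths of 1.91 Å for C9-C1 and 1.99 Å for C2-O8 at the transition state of the bromo member. The remaining two members have lengths of 1.89 Å for C9-C1 and 2.00 Å for C2-O8 at the transition state of the ethyl member and lengths of 1.92 Å for C9-C1 and 1.96 Å for C2-O8 at the transition state of the methylthio member. Within the ethyl member, at the transition state of the ethyl member, C2-O8 is less advanced than C9-C1.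

Does the charge at the reacting atoms vary from member to member? O8 is one place to look, with -0.47 e on O8 at the transition state of the chloro member and -0.47 e on O8 at the transition state of the bromo member. That oxygen also carries -0.48 e on O8 at the transition state of the ethyl member and -0.47 e on O8 at the transition state of the methylthio member. And what of the carbon that bears the varied group? In rising order of the charge on C9 at the transition state: the methylthio member, 0.04 e; the bromo member, 0.09 e; the chloro member, 0.14 e; the ethyl member, 0.18 e.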